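The bonds to be made and broken are read from the reaction as drawn: `[Cl:6][C:3][Cl:8].C[C:5]#[C:1]C1OCCO1>>C[C:5]1=[C:1](C2OCCO2)[C@:3]1([Cl:6])[Cl:8]`. As drawn, from left to right, this step is an addition of a singlet carbene to an alkyne (a cyclopropene forms). Two bonds are new on the product side, C3-C5 and C3-C1, and both end at the same carbon, C3. Neither side of the drawing shows a bond between two atoms vanishing altogether. Between C5 and C1 the drawing has a triple bond on the reactant side and a double bond on the product side.

The reactant side holds two molecules. One is dichlorocarbene, `[Cl:6][C:3][Cl:8]`, whose single carbon, C3, bears two chlorine atoms and is drawn with two bonds in all. The other is the alkyne `C[C:5]#[C:1]C1OCCO1`. A methyl group sits on C5, and a dioxolane group sits on C1, attached through the ring carbon that lies between the two oxygen atoms. The dioxolane is a ring of five atoms, two of them oxygen.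

The product side holds one molecule, the cyclopropene `C[C:5]1=[C:1](C2OCCO2)[C:3]1([Cl:6])[Cl:8]`. Its small ring consists of C1, C3 and C5, with the double bond between C1 and C5. No formal charge is drawn on either side. On the product side C3 has four bonds.

For both reaction energies the reactant side's energy is taken off the product side's: a difference between the separate, relaxed molecules of the two sides; in this class two molecules become one; the level is B3LYP-D3(BJ)/def2-SVP in the gas phase, for geometries and harmonic frequencies too; each species counts as an ideal gas at 1 atm, 298.15 K. This step's reaction energy: -76.5 kcal/mol in electronic energy, -58.5 kcal/mol in free energy; the correction is +18.0 kcal/mol. By itself the entropy term is +15.0 kcal/mol: of two molecules' translation and rotation only one molecule's is left in the product; zero-point energy and thermal enthalpy make up the other +3.0 kcal/mol of the correction. Whatever the class, over 22,021 computed steps in which two molecules become one, the largest with 28 non-hydrogen atoms, the correction has a median of +18.1 kcal/mol, and four in five lie between +16.1 kcal/mol and +19.7 kcal/mol; for a similar step of a class not counted here: add 18.1 kcal/mol to its electronic reaction energy; margin 2.0 kcal/mol. That margin comes from the classes counted, most of them cycloadditions, and does not hold for every class: many steps that join two molecules add only about 15 kcal/mol. +16.0 kcal/mol is the median correction of 239 counted steps of this one class; four in five of them lie from +15.2 kcal/mol to +16.9 kcal/mol; this step's own correction lies over that range. The class's rule gives a further step's reaction energy in free energy as its electronic reaction energy plus 16.0 kcal/mol, give or take 0.9 kcal/mol, as far as that range reaches from the median; both margins are on the correction between the two kinds of energy, neither on the level's own error. This step by the coarser rule: -58.4 kcal/mol, against -58.5 kcal/mol from the calculation, a gap of 0.1 kcal/mol, inside that rule's margin of 2.0 kcal/mol. The class's rule yields -76.5 kcal/mol plus 16.0 kcal/mol, that is -60.5 kcal/mol, and leaves 2.0 kcal/mol to the computed -58.5 kcal/mol: outside the class's margin of 0.9 kcal/mol; the nearer estimate is the coarser one. This step's electronic reaction energy is better taken from ωB97M-V/def2-TZVP, which on the same geometries gives -70.3 kcal/mol.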